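`C[N+:5](=[CH2:8])[N-:1]C(=O)C(F)(F)F.N#CC[C:7]#[CH:6]>>C[N:5]1[CH2:8][CH:6]=[C:7](CC#N)[N:1]1C(=O)C(F)(F)F`

`CCC(=O)[N-:1][N+:5](C)=[CH2:8].N#CC[C:7]#[CH:6]>>CCC(=O)[N:1]1[N:5](C)[CH2:8][CH:6]=[C:7]1CC#N`

The two reactions drawn here belong to one class: read from left to right, each is a 1,3-dipolar cycloaddition of an azomethine imine to an alkyne.

The trifluoromethyl member and the ethyl member share one terminal alkyne: C6 carries the hydrogen, and C7 carries a methylene group linked to a cyano group. They also share the core of the dipole. N5 bears a methyl group and the formal positive charge, has a double bond to the methylene carbon C8, and is singly bonded to N1, which bears the formal negative charge. In both members, two bonds form, C8-C6 and N1-C7, and no bond breaks as drawn. C8-N5 drops to a single bond, and C6-C7 drops from a triple to a double bond. N1 also carries an acyl group through its carbonyl carbon. The one group that is changed stands on this carbonyl carbon: a trifluoromethyl group in the trifluoromethyl member, an ethyl group in the ethyl member. The carbonyl carbon lies between this group and N1. The group sits on no atom that gains a bond, but on a neighbour of one. Each product is a neutral molecule with a five-membered ring that holds two neighbouring nitrogen atoms and one carbon-carbon double bond. In this ring, N1 retains the acyl group and N5 the methyl group, C7 bears the cyanomethyl side chain, C6 retains its hydrogen, and C8 is a ring methylene.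

The energies in both media rest on the geometries optimised in the gas phase; the kind of energy and the level stay the same throughout: electronic energy, at B3LYP-D3(BJ)/def2-SVP; gaps of 1.0 kcal/mol or less are left uncalled; the zero of both barriers is the separated molecules.

The trifluoromethyl member's barrier stands at 6.3 kcal/mol and the ethyl member's at 6.2 kcal/mol in the gas phase: the two lie 0.1 kcal/mol apart, too close to call.

For the trifluoromethyl member the barrier in a conductor-like polarizable continuum model of acetonitrile is 10.3 kcal/mol, for the ethyl member it is 8.0 kcal/mol, a gap of 2.3 kcal/mol with the ethyl member as the lower.

Going from the gas phase to the conductor-like model of acetonitrile, the barrier of the trifluoromethyl member moves by +4.0 kcal/mol, that of the ethyl member by +1.8 kcal/mol; the gap between the two, counted as the ethyl member's barrier less the trifluoromethyl member's, changes from -0.1 kcal/mol to -2.3 kcal/mol, by 2.2 kcal/mol.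

With 57 pairs of 70 reactions of this class counted, barriers move by 2.3 kcal/mol in the median, gaps by 0.5 kcal/mol, each taken without its sign; in eight of ten pairs the gap moves by 0.9 kcal/mol at most; the order that is called in the gas phase, in 42 pairs, stands in the conductor-like model of acetonitrile in 36, is turned round in none and is too close to call in 6; the count holds this pair too.

With a further pair of the class in view, the gap in the gas phase carries over to the conductor-like model of acetonitrile as it is, within 0.9 kcal/mol in eight cases of ten; a single barrier is another matter: its median move, 2.3 kcal/mol, is at least twice the gap's, 0.5 kcal/mol; the 0.9 kcal/mol comes from the spread of the gaps' moves and holds nothing of the error of the continuum model.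

This pair's gap moves by 2.2 kcal/mol, beyond the 0.9 kcal/mol that eight of ten keep; in the gas phase the two are too close to call; in the conductor-like model of acetonitrile the ethyl member has the lower barrier.

How often such an estimate holds was counted on some computed cases of the class; for further cases it may hold less often.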